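`O=[S:10]1(=O)[CH2:8][CH:3]=[CH:4][C:9](c2ccoc2)=[CH:5][CH2:2]1`

C8-S10 and C2-S10 are the two bonds that have to break in `O=[S:10]1(=O)[CH2:8][CH:3]=[CH:4][C:9](c2ccoc2)=[CH:5][CH2:2]1>>O=[S:10]=O.c1cc(/[C:9](=[CH:4]/[CH:3]=[CH2:8])[CH:5]=[CH2:2])co1`. The step drawn here, read from left to right, is a cheletropic loss of sulfur dioxide from a 2,7-dihydrothiepine 1,1-dioxide to a hexa-1,3,5-triene whose middle double bond is cis along the chain. The reactant is a seven-membered ring that runs from S10 through C8, C3, C4, C9, C5 and C2 back to S10. S10 carries two oxo oxygens and is bonded to C8 and C2, both of them methylene carbons. The ring holds two double bonds, C3-C4 and C9-C5. C3, C4 and C5 each bear one hydrogen, and C9 bears a furan ring, joined through its beta carbon. S10 leaves with its two oxygens as sulfur dioxide. In the organic product, C8-C3, C4-C9 and C5-C2 each rise to a double bond, while C3-C4 and C9-C5 each drop to a single bond. C8 and C2 now stand as the two methylene ends of the triene, and C9 is its branch point, bonded to the furan ring. Both barriers are electronic energies in the gas phase, counted from the reactant at its lowest located minimum, on geometries from B3LYP-D3(BJ)/def2-SVP. This step's barrier is 34.7 kcal/mol at M06-2X/def2-TZVP and 37.5 kcal/mol at ωB97M-V/def2-TZVP: it moves by +2.8 kcal/mol. Its class, 137 steps computed alike, has a median of +2.7 kcal/mol for that change, with eight of ten from +2.5 kcal/mol to +3.0 kcal/mol: this step lies inside that span. The class's median added to the barrier at M06-2X/def2-TZVP estimates the barrier at ωB97M-V/def2-TZVP for a next step computed alike, 0.3 kcal/mol being the allowance: eight of ten or more of the steps counted came within the allowance. The bare distance between this step's two barriers is 2.8 kcal/mol; with the median added the sum reads 37.4 kcal/mol and misses by 0.1 kcal/mol: within the allowance. This step belongs to the 137 steps counted.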